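Look at the board with me: `CCC[CH2:6][S:1][S@@:2](C)=[O:9]>>CCC[CH:6]=[S:1].C[S:2][OH:9]`.

The forecaster reasoned that H6 on C6 would have to travel across to O9, the oxygen on the sulfinyl sulfur S2, in one cyclic motion. Before you follow that thought any further, read the labels for yourself. C6 carries H6 and the propyl chain, and it is bonded to S1. S1 is bonded to S2, and S2 carries O9 and a methyl group. On the right of the arrow you find `CCC[CH:6]=[S:1]`, where C6 and S1 share a double bond, and `C[S:2][OH:9]`, where O9 carries the former H6 and stays bonded to S2. Which bonds must change? H6-O9 forms, while H6-C6 and S1-S2 break. In the drawing, C6-S1 rises to a double bond and S2-O9 drops to a single bond. Count the atoms of the loop: H6, C6, S1, S2 and O9 make five.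

The step drawn here, read from left to right, is a syn elimination of a thiosulfinate over five centres, giving a thiocarbonyl compound and a sulfenic acid.

What would you reason from here, with nothing but the drawing? The forecaster argued that a weak sulfur-sulfur bond would be traded for a strong oxygen-hydrogen bond. It judged that the loss of a carbon-hydrogen bond and the gain of a weak thiocarbonyl pi bond should leave the step appreciably uphill. The forecaster reasoned that H6 would not move especially easily, since it would sit next to a divalent sulfur and away from the sulfinyl group. How high should the barrier be? The forecaster expected the cyclic hydrogen transfer to carry a cost of its own, and it reasoned that this cost would come on top of the uphill energy of the step. And the look of the saddle point? The forecaster concluded that an uphill step should have a late transition state, with the carbon-hydrogen bond stretched and the sulfur-sulfur bond largely broken. It reasoned that the hydrogen would stand closer to oxygen than to carbon.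

Now leave the drawing and turn to the calculation. What follows is electronic energy at ωB97M-V/def2-TZVP on geometries from B3LYP-D3(BJ)/def2-SVP in the gas phase, with each barrier counted from the reactant at its lowest located minimum, wherever nothing else is named. Begin with the whole change, where the two sides are set against each other: the step carries a 20.1 kcal/mol reaction energy between the separate, relaxed molecules of the two sides, in electronic energy at ωB97M-V/def2-TZVP//B3LYP-D3(BJ)/def2-SVP in the gas phase. Does the surrounding medium matter for the climb? The barrier, counted from the reactant at its lowest located minimum, moves by 0.9 kcal/mol on the way from the gas phase into a conductor-like polarizable continuum model of acetonitrile, at B3LYP-D3(BJ)/def2-SVP, in electronic energy: the two values count as about the same. And in a medium of the other kind? The barrier, counted from the reactant at its lowest located minimum, moves by 0.5 kcal/mol on the way from the gas phase into a conductor-like polarizable continuum model of toluene, at B3LYP-D3(BJ)/def2-SVP, in electronic energy: the two values count as about the same. So how high is the saddle point itself? With the saddle point and the minima on both sides kept as optimised at B3LYP-D3(BJ)/def2-SVP, the barrier in electronic energy above the reactant at its lowest located minimum in the gas phase comes to 18.0 kcal/mol at B3LYP-D3(BJ)/def2-SVP, 19.3 kcal/mol at B3LYP/6-31G(d), 23.2 kcal/mol at ωB97X-D/6-311+G(d,p), 28.4 kcal/mol at ωB97X-D/def2-TZVP and 27.6 kcal/mol at ωB97M-V/def2-TZVP. The blind forecast of 32.0 kcal/mol for the barrier in electronic energy above the reactant at its lowest located minimum at ωB97M-V/def2-TZVP//B3LYP-D3(BJ)/def2-SVP in the gas phase was 4.4 kcal/mol too high.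

Next, the geometry, and you can take the moving hydrogen from each of its two partners. The bond that breaks opens the path with H6-C6 at 1.10 Å at the reactant end of the path. In the optimised saddle point you find H6-C6 at 1.38 Å at the transition state. The forecast of 1.40 Å for H6-C6 was 0.02 Å too long, which counts as a hit. Now the bond that forms, whose finished form has H6-O9 at 0.98 Å at the product end of the path. The saddle point has H6-O9 at 1.22 Å at the transition state. The forecast of 1.22 Å for H6-O9 was exactly right, which counts as a hit. Next comes the sulfur-sulfur bond, with S1-S2 at 2.25 Å at the reactant end of the path and then S1-S2 at 2.60 Å at the transition state. The reacting atoms also show an angle H6-C6-S1-S2 of 4° at the transition state.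

How far has each bond come? Charges are IAO charges and bond orders are Wiberg bond orders in the IAO basis, at B3LYP-D3(BJ)/def2-SVP. The three bonds that form or break show an H6-O9 bond order of 0.46 at the transition state, an H6-C6 bond order of 0.43 and an S1-S2 bond order of 0.40. The bond order of H6-C6 at the transition state, 0.43, and that of S1-S2, 0.40, are about the same. The two neighbouring bonds in the loop show a C6-S1 bond order of 1.37 at the transition state and an S2-O9 bond order of 1.10.

Where does the charge sit? The sulfinyl pair shows S2 with a charge of 0.96 e at the reactant end of the path and O9 with a charge of -0.80 e. The same two atoms then carry S2 with a charge of 0.68 e at the transition state and O9 with a charge of -0.65 e. The moving hydrogen goes from H6 with a charge of 0.15 e at the reactant end of the path to H6 with a charge of 0.24 e at the transition state.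

What of the path as a whole? Along the path the bonds change in one stage. Along the path H6-C6 and H6-O9 change together. At the transition state, H6-C6 and H6-O9 are about equally far along. Put each bond on its own scale: H6-O9 stands at 54% of its change in bond order at the transition state, H6-C6 stands at 56% of its change in bond order and S1-S2 stands at 50% of its change in bond order. The three forming and breaking bonds have made 54% of their change in bond order on average. The blind forecast that the transition state would be late does not hold: this is a central transition state.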